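The starting material is `CC#CCCC`, a six-carbon chain with an internal triple bond. With the labels in place it reads `C[C:5]#[C:6][CH2:4][CH2:9]C`. C5 carries a methyl group and is joined to C6 by the triple bond. C6 is joined to C4, the carbon next to the alkyne, which bears the hydrogen H4 and the methylene carbon C9. C9 in turn carries the terminal methyl group, so C9 and that methyl make up an ethyl group on C4.

The whole step is `C[C:5]#[C:6][CH2:4][CH2:9]C>>C[C-:5]=[C:6]=[CH+:4].C[CH3:9]`. The drawings show what happens around C4. C9-H4 forms. C4-H4 breaks. C9-C4 breaks. The ethyl group leaves with the hydrogen as ethane, `C[CH3:9]`, and what remains is the four-carbon fragment `[CH+:4]=[C:6]=[C-:5]C`, drawn with a positive charge on C4 and a negative charge on C5. At the transition state C4, H4 and C9 form a three-membered ring, and the chain from C4 through C6 to C5 lies outside that ring.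

What would one expect from these drawings alone? The forecaster reasoned that two strong single bonds are given up while only one new bond to hydrogen is gained. It reasoned that the transition state should therefore sit close to the products. The forecaster argued that H4 and C9 hang on the same carbon, so that the hydrogen could reach C9 only once C9-C4 had stretched. It therefore expected C9-C4 to change before C4-H4, with H4 bridging the two carbons at the saddle. The forecaster pictured a single bridged saddle with no resting point on the way, so the path should run in one stage. For the height, the forecaster thought of other alkane losses that leave a two-valent carbon, and it expected a barrier above what pericyclic reactions usually ask.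

Now to the path itself, with two conventions to settle. On the energies, energies are given in electronic energy at B3LYP-D3(BJ)/def2-SVP in the gas phase, unless something else is named, and a barrier is counted from the minimum at the reactant end of the path. For the bonds, the bond orders are of Wiberg's kind, in the IAO basis.

The place to look on the way up is the triangle of C4, H4 and C9. 23% into the stretch of the path in which the bonds change, the electronic energy at B3LYP-D3(BJ)/def2-SVP in the gas phase stands at 69.6 kcal/mol above the minimum at the reactant end of the path; C9-H4 is 1.83 Å long (bond order 0.06), C4-H4 is 1.11 Å long (0.88), C9-C4 is 2.28 Å long (0.71).

Next, where is the top? The transition state lies at 48% of the stretch of the path in which the bonds change. The climb to it comes out as a barrier in electronic energy above the minimum at the reactant end of the path at B3LYP-D3(BJ)/def2-SVP in the gas phase that comes to 86.8 kcal/mol. A second energy on the same geometry gives a barrier in electronic energy above the minimum at the reactant end of the path at ωB97M-V/def2-TZVP//B3LYP-D3(BJ)/def2-SVP in the gas phase that comes to 92.0 kcal/mol.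

Beyond the top the same three atoms are worth another look, now with the hydrogen on the side of the ethyl carbon. 74% into the stretch of the path in which the bonds change, the electronic energy at B3LYP-D3(BJ)/def2-SVP in the gas phase stands at 85.7 kcal/mol above the minimum at the reactant end of the path; C9-H4 is 1.13 Å long (bond order 0.79), C4-H4 is 1.68 Å long (0.16), C9-C4 is 2.66 Å long (0.14).

How do the three bonds stand against each other along the way? C9-C4 reaches half of its change at 38% of the stretch of the path in which the bonds change. For the hydrogen's old bond, C4-H4 reaches half of its change at 44% of that stretch, and for its new one, C9-H4 reaches half of its change at 44% of that stretch.

Now the sequence. The blind forecast that C9-C4 would change before C4-H4 along the path has the numbers leaning in its favour: they put C9-C4 ahead, though not by enough on every measure for a firm call.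

The forecast that the path would run in one stage holds: the path has a single stage.

As to the position of the saddle, the forecast that the transition state would be late holds: judged by how far the bond changes have come, the transition state is late.

That leaves the height: the blind forecast of 85.0 kcal/mol for the barrier in electronic energy above the minimum at the reactant end of the path at B3LYP-D3(BJ)/def2-SVP in the gas phase lies 1.8 kcal/mol under the calculated value and counts as a hit.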